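What the forecaster could see was the drawn reaction, `O=[c:8]1[o:5][cH:9][c:6]([NH2:1])[nH:4]1>>[CH:9](=[C:6]=[NH:4])[NH2:1].O=[C:8]=[O:5]`, and the list of bonds that change; what it could not see was any energy, length or bond order from the calculation. The reactant `[NH2:1][c:6]1[cH:9][o:5][c:8](=O)[nH:4]1` is a five-membered ring that carries an amino group on C6. As drawn, the ring opens at two places. C8-N4 breaks and C9-O5 breaks, which frees `O=C=O`. The amino nitrogen moves across: N1-C6 breaks and N1-C9 forms, which leaves `N=C=CN`.

From the structures, the forecaster expected a costly step. It reasoned that the ring and the amino group on C6 share a delocalisation that would have to be given up. The forecaster argued that expelling the small molecule from such a ring should be demanding by itself, and that the accompanying shift of nitrogen would add to the cost. The forecaster judged the help from the amino lone pair too slight to offset this. On geometry, the forecaster reasoned that the ring would have to be almost open before the nitrogen could bridge the two carbons. It therefore expected a stretched C9-O5 distance and a late transition state. The forecaster thought that N1-C6 would be stretched as well, though to a smaller extent, since conjugation should hold it back.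

The optimised saddle point, whose reacting atoms form a ring of six, has a single imaginary frequency of 174i cm-1. The ring-opening contact comes out as C9-O5 measuring 1.39 Å at the reactant end of the path and as C9-O5 measuring 2.21 Å at the transition state. On this distance, the forecast of 2.10 Å for C9-O5 was 0.11 Å too short, which counts as a hit. The bond from the migrating nitrogen to its original carbon is found as N1-C6 measuring 1.39 Å at the reactant end of the path and as N1-C6 measuring 1.43 Å at the transition state. The forecast of 1.85 Å for N1-C6 was 0.42 Å too long. The two remaining contacts are C8-N4 measuring 2.56 Å and N1-C9 measuring 2.21 Å.

How far each bond has come is a matter of bond orders; here charges are IAO charges and bond orders are Wiberg bond orders in the IAO basis, at B3LYP-D3(BJ)/def2-SVP. For the two ring bonds, C8-N4 has made 96% of its change in bond order at the transition state, and C9-O5 has made 84% of its change in bond order. For the two bonds of the migrating nitrogen, N1-C9 has made 16% of its change in bond order, and N1-C6 has made 13% of its change in bond order. The motion along the imaginary mode is distributed unevenly: of the stretching of the four forming and breaking bonds in the imaginary mode, C9-O5 makes up 63%. Over the whole set, on average the four forming and breaking bonds stand at 52% of their change in bond order at the transition state. As to where the saddle point lies on the path, the blind forecast that the transition state would be late does not hold: the saddle point is central.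

The energies remain. For these, the level is M06-2X/def2-TZVP//B3LYP-D3(BJ)/def2-SVP in the gas phase and the energies are given in electronic energy, unless something else is named; a barrier is counted from the minimum at the reactant end of the path. The two ends of the path are separated by a reaction energy of 20.2 kcal/mol in electronic energy between the minima at the two ends of the path at M06-2X/def2-TZVP//B3LYP-D3(BJ)/def2-SVP in the gas phase. Single points with another functional yield a 75.4 kcal/mol barrier in electronic energy above the minimum at the reactant end of the path at ωB97M-V/def2-TZVP//B3LYP-D3(BJ)/def2-SVP in the gas phase. The calculation finds a 78.9 kcal/mol barrier in electronic energy above the minimum at the reactant end of the path at M06-2X/def2-TZVP//B3LYP-D3(BJ)/def2-SVP in the gas phase. Against that value, the blind forecast of 75.0 kcal/mol for the barrier in electronic energy above the minimum at the reactant end of the path at M06-2X/def2-TZVP//B3LYP-D3(BJ)/def2-SVP in the gas phase was 3.9 kcal/mol too low.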